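`C[C:7](=[CH2:9])[C:3](F)=[CH2:1].Fc1ccccc1C[CH:2]=[O:6]`

What does "the barrier" of this step mean, when one saddle point can be quoted as several different numbers? The ring in which the bonds change has six atoms, C1, C3, C7, C9, C2 and O6, in the reaction as drawn: `C[C:7](=[CH2:9])[C:3](F)=[CH2:1].Fc1ccccc1C[CH:2]=[O:6]>>C[C:7]1=[C:3](F)[CH2:1][O:6][C@H:2](Cc2ccccc2F)[CH2:9]1`. As drawn, from left to right, this step is a hetero-Diels-Alder reaction of a diene with a heterodienophile. The diene `[CH2:9]=[C:7](C)[C:3](=[CH2:1])F` carries fluorine on C3 and a methyl group on C7, and the aldehyde `[O:6]=[CH:2]Cc1ccccc1F` brings C2 and O6 into the ring. C9-C2 and C1-O6 are the new bonds. In the same step C2-O6 drops to a single bond, C9-C7 drops to a single bond, C3-C1 drops to a single bond, and C7-C3 rises to a double bond. The transition state is endo.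

The drawing leaves questions open. How high is the climb? From which starting point is it counted? How does the number move with the level of theory and with the medium?

For the numbers that come, unless something else is named, an energy here is an electronic energy at ωB97M-V/def2-TZVP on geometries from B3LYP-D3(BJ)/def2-SVP in the gas phase and a barrier is counted from the separated molecules. In the calculation, the climb comes out as a barrier of 27.3 kcal/mol above the separated molecules, in electronic energy at ωB97M-V/def2-TZVP//B3LYP-D3(BJ)/def2-SVP in the gas phase.

The path begins at a minimum where the two molecules lie as a complex, and that minimum is a starting point of its own. The same saddle point carries a barrier of 29.5 kcal/mol above the complex of the two partners, in electronic energy at ωB97M-V/def2-TZVP//B3LYP-D3(BJ)/def2-SVP in the gas phase. How far apart do the two zeros lie at the level of the geometries? Counted from the complex of the two partners the barrier in electronic energy at B3LYP-D3(BJ)/def2-SVP in the gas phase is 3.7 kcal/mol higher than counted from the separated molecules. One caution: in a basis of this size each partner borrows the other's basis functions once the two are close, which lowers the complex and the transition state by a few kcal/mol against the separated molecules (basis-set superposition).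

Now the level of theory, with the structures held fixed. What does each level give on them? One set of structures, the saddle point and the minima on both sides as optimised at B3LYP-D3(BJ)/def2-SVP, gives a barrier in electronic energy above the separated molecules in the gas phase of 21.2 kcal/mol at B3LYP-D3(BJ)/def2-SVP, 27.8 kcal/mol at B3LYP/6-31G(d), 21.7 kcal/mol at PBE0-D3(BJ)/def2-TZVP, 27.5 kcal/mol at ωB97X-D/def2-TZVP and 27.3 kcal/mol at ωB97M-V/def2-TZVP. Three shifts measure a level against the one behind the geometries. First, in electronic energy in the gas phase, the change from B3LYP-D3(BJ)/def2-SVP to B3LYP/6-31G(d)//B3LYP-D3(BJ)/def2-SVP raises the barrier, counted from the separated molecules, by 6.6 kcal/mol. Next, in electronic energy in the gas phase, the change from B3LYP-D3(BJ)/def2-SVP to ωB97X-D/def2-TZVP//B3LYP-D3(BJ)/def2-SVP raises the barrier, counted from the separated molecules, by 6.3 kcal/mol. Then, in electronic energy in the gas phase, the change from B3LYP-D3(BJ)/def2-SVP to PBE0-D3(BJ)/def2-TZVP//B3LYP-D3(BJ)/def2-SVP moves the barrier, counted from the separated molecules, by 0.5 kcal/mol: the two values count as about the same.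

What does a continuum medium do to the count? At B3LYP-D3(BJ)/def2-SVP, in electronic energy, a conductor-like polarizable continuum model of acetonitrile in place of the gas phase raises the barrier, counted from the separated molecules, by 1.7 kcal/mol. Next, at B3LYP-D3(BJ)/def2-SVP, in electronic energy, the SMD (solvation model based on density) continuum model of acetonitrile in place of the gas phase raises the barrier, counted from the separated molecules, by 1.2 kcal/mol. For the second solvent, at B3LYP-D3(BJ)/def2-SVP, in electronic energy, a conductor-like polarizable continuum model of toluene in place of the gas phase moves the barrier, counted from the separated molecules, by 0.9 kcal/mol: the two values count as about the same. Finally, at B3LYP-D3(BJ)/def2-SVP, in electronic energy, the SMD (solvation model based on density) continuum model of toluene in place of the gas phase moves the barrier, counted from the separated molecules, by 0.6 kcal/mol: the two values count as about the same.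

The step leads to `C[C:7]1=[C:3](F)[CH2:1][O:6][C@H:2](Cc2ccccc2F)[CH2:9]1`, a ring of six atoms that holds O6. The optimised path shows a reaction energy that comes to -23.0 kcal/mol between the minima at the two ends of the path, in electronic energy at B3LYP-D3(BJ)/def2-SVP in the gas phase. The calculation gives a reaction energy that comes to -23.9 kcal/mol between the minima at the two ends of the path, in electronic energy at ωB97M-V/def2-TZVP//B3LYP-D3(BJ)/def2-SVP in the gas phase.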